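Which bonds change in the step `Clc1ccc([C:2]([CH:9]=[C:4]=[O:3])=[O:6])cc1.C1C[C:1](=[O:8])C1>>Clc1ccc([C:2]2=[CH:9][C:4](=[O:3])[O:8][C:1]3(CCC3)[O:6]2)cc1`, and how high is its barrier?

C2 is a carbonyl carbon with O6 as its oxygen; a para-chlorophenyl group sits on it, and its other neighbour is C9. C9 bears one hydrogen and stands between C2 and C4. C4 is the carbon of a ketene unit, drawn with double bonds to C9 and to O3, and it has no further substituent. The other reactant, `[O:8]=[C:1]1CCC1`, is a ketone with a four-membered ring. Its carbonyl carbon is C1, its oxygen is O8, and a methylene group stands on each side of C1.

The product, `[O:3]=[C:4]1[CH:9]=[C:2](c2ccc(Cl)cc2)[O:6][C:1]2(CCC2)[O:8]1`, has a six-membered ring. Going round it from C2 one meets C9, C4, O8, C1 and O6, and O6 closes back onto C2. Four of these ring atoms, O6, C2, C9 and C4, come from the ketene reactant, and two, C1 and O8, come from the ketone. C1 now carries two ring oxygens and still belongs to the four-membered ring, so it is shared by two rings. The para-chlorophenyl group stays on C2, and O3 stays on C4 as a carbonyl oxygen.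

Two bonds form. O6-C1 forms between the carbonyl oxygen of the ketene reactant and the ketone carbon. C4-O8 forms between the ketene carbon and the ketone oxygen. No bond breaks outright. O6-C2 drops to a single bond, and C1-O8 drops to a single bond. C9-C4 drops to a single bond, and C2-C9 rises to a double bond. No atom bears a formal charge on either side of the arrow.

No structure was relaxed in a solvent: each number there rests on single points at the gas-phase geometries and is set against the gas phase; energies are electronic, at B3LYP-D3(BJ)/def2-SVP, the barrier counted from the complex of the two partners; 0.5 kcal/mol or less counts as about the same. For the joining of the two reactants through O6-C1 and C4-O8 the calculation finds a barrier of 6.3 kcal/mol in the gas phase. In the conductor-like model acetonitrile raises the barrier by 1.2 kcal/mol and toluene raises it by 0.7 kcal/mol. In SMD acetonitrile raises the barrier by 0.6 kcal/mol and toluene raises it by 0.2 kcal/mol: the second counts as about the same as in the gas phase. For acetonitrile SMD leaves the barrier 0.6 kcal/mol below the conductor-like model's, the larger of the two gaps between the models. By charge is meant the IAO charge. The labelled atoms are the carbonyl carbon C2 with its oxygen O6, the methine carbon C9, the ketene carbon C4 with its oxygen O3, and the ketone carbon C1 with its oxygen O8: O6-C1 forms, C4-O8 forms, C2-C9 rises to a double bond, O6-C2 drops to a single bond, C9-C4 drops to a single bond and C1-O8 drops to a single bond. Signs aside, the labelled atoms bear about as much charge at the transition state as at the reactant end of the path. Of every 100 steps computed alike whose labelled atoms bear about as much charge, signs aside, at the transition state, acetonitrile in the conductor-like model lowers the barrier in 47, leaves it about the same in 35 and raises it in 18: this step is one of the 18 with the higher barrier; in SMD acetonitrile raises this step's barrier.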